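Start with what sits on the reacting atoms in `O=[C:7]=[CH:4]Br.C1CO[CH:3]=[CH:9]C1>>O=[C:7]1[C@H:4](Br)[C@@H:3]2OCCC[C@H:9]12`: C4 carries a bromine and a hydrogen, its neighbour C7 the carbonyl oxygen, C3 a hydrogen and the ring oxygen, and C9 a hydrogen and a ring methylene group. The step drawn here, read from left to right, is a [2+2] cycloaddition of a ketene with an alkene to a cyclobutanone. What are the two molecules? You have `O=[C:7]=[CH:4]Br` as the ketene, with C4 double-bonded to C7. You have `[CH:9]1=[CH:3]OCCC1` as the alkene, a six-membered ring of five carbons and one oxygen, with its one double bond between C3 and C9. Which bonds change? C4-C3 forms between the bromine-bearing carbon and the carbon next to the ring oxygen. C7-C9 forms between the carbonyl carbon and the other alkene carbon. C4-C7 drops to a single bond, and C9-C3 drops to a single bond. What is new in `O=[C:7]1[C@H:9]2CCCO[C@H:3]2[C@H:4]1Br`? You now have a four-membered ring, C7, C4, C3 and C9 in turn, which shares the C3-C9 edge with the six-membered ring. C4, C3 and C9 are now saturated carbons, and C7 is the ketone carbon of that new ring. Both barriers are electronic energies in the gas phase, counted from the separated molecules, on geometries from B3LYP-D3(BJ)/def2-SVP. Between B3LYP-D3(BJ)/def2-SVP and B3LYP-D3(BJ)/def2-TZVP this step's barrier moves by +2.9 kcal/mol: from 3.6 kcal/mol to 6.5 kcal/mol. Its class, 76 steps computed alike, has a median of +2.8 kcal/mol for that change, with eight of ten from +2.0 kcal/mol to +4.0 kcal/mol: this step lies inside that span. The barrier at B3LYP-D3(BJ)/def2-TZVP of a next step computed alike is estimated by its barrier at B3LYP-D3(BJ)/def2-SVP with the class's median added, give or take 1.2 kcal/mol: the sum lay that near in eight of ten or more of the steps counted. This step itself: 3.6 kcal/mol at B3LYP-D3(BJ)/def2-SVP against 6.5 kcal/mol at B3LYP-D3(BJ)/def2-TZVP, 2.9 kcal/mol apart; with the median added 6.4 kcal/mol, 0.1 kcal/mol apart: within the allowance. This step is one of the 76 steps counted.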